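The forecaster's first thought on seeing the structures went to the chain of four carbons with a phenoxy group at one end, and to the triple bond with a cyano group on each of its carbons. The step as drawn is `c1ccc(O/[CH:2]=[CH:7]/[CH:9]=[CH2:1])cc1.N#C[C:3]#[C:6]C#N>>N#C[C:3]1=[C:6](C#N)[C@@H:2](Oc2ccccc2)[CH:7]=[CH:9][CH2:1]1`.

As drawn, from left to right, this step is a Diels-Alder reaction with an alkyne as the dienophile.

Partner A is `[CH2:1]=[CH:9]/[CH:7]=[CH:2]/Oc1ccccc1`, which bears C1, C2, C7 and C9, and partner B is `N#C[C:3]#[C:6]C#N`, which bears C3 and C6.

What must change in the drawing? The phenoxy group sits on C2, and C3 and C6 each carry a cyano group. Two bonds form, C1-C3 and C2-C6, and they close a six-membered ring in the product. C9-C7 rises to a double bond, while C1-C9 and C7-C2 drop to single bonds. The triple bond C3-C6 becomes a double bond. C1 ends as a methylene group in the ring, and C2 keeps its phenoxy group and one hydrogen.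

Which of the two new bonds should come first? The forecaster reasoned that the phenoxy oxygen would donate into partner A and raise its occupied frontier orbital. It reasoned that the largest coefficient would then sit on C1 at the end remote from the oxygen. The forecaster thought the two cyano groups would make partner B a very good acceptor. With that pairing the two new bonds should form to quite different extents. The forecaster argued that charge transfer would partly delay bonding at C2. The forecaster expected C1-C3 to form first and to be considerably shorter at the transition state, and it expected C2-C6 to lag well behind.

How soon on the path should the transition state come? The forecaster reasoned that a process this favourable should reach it before much geometric reorganisation, and it judged that transition state to be early.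

And how high should the barrier be? The forecaster expected the barrier to combine an electronic cost with the entropic penalty of bringing two molecules together. It thought that strong polarisation would lower the electronic cost, and it thought that dispersion between the phenoxy ring and partner B would lower it too.

Now to the saddle point itself. The search ends on a structure with a single imaginary frequency of 335i cm-1. The path runs in one stage.

How long is C1-C3 there? The optimised structure has a C1-C3 distance of 2.16 Å at the transition state, and the forecast of 2.15 Å for C1-C3 came out 0.01 Å too short, which counts as a hit.

The bond at C2 comes next. At this carbon the structure has a C2-C6 distance of 2.56 Å; the forecast of 2.65 Å for C2-C6 came out 0.09 Å too long, which counts as a hit. For scale, the finished ring comes with a C1-C3 distance of 1.51 Å at the product end of the path and a C2-C6 distance of 1.52 Å.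

How far toward the product have the two bonds come at the saddle point? Here, by bond order is meant the Wiberg bond order in the IAO basis, by charge the IAO charge, at B3LYP-D3(BJ)/def2-SVP. The structure has C1-C3 with a bond order of 0.34 at the transition state and C2-C6 with a bond order of 0.16. C1-C3 has covered 33% of the way to its product bond order, and C2-C6 has covered 16% of the way to its product bond order. The two forming bonds have made 25% of their change in bond order on average. The blind forecast that the transition state would be early holds: the transition state is early.

What of the bonds already present in the two partners? Along the chain of partner A the saddle point has C9-C7 with a bond order of 1.35 at the transition state, C1-C9 with a bond order of 1.50 and C7-C2 with a bond order of 1.48. The bond between the two cyano-bearing carbons appears as C3-C6 with a bond order of 2.20.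

Which bond carries the motion across the saddle? Of the stretching of the two forming bonds in the imaginary mode, C1-C3 makes up 80%.

Which orbitals are the ones to compare, and which way does charge move between the partners? The pair to look at is the HOMO of partner A at -5.8 eV at B3LYP-D3(BJ)/def2-SVP and the LUMO of partner B at -3.3 eV at B3LYP-D3(BJ)/def2-SVP. The gap from the HOMO of partner A to the LUMO of partner B at B3LYP-D3(BJ)/def2-SVP, 2.5 eV, is smaller than the gap from the HOMO of partner B to the LUMO of partner A at B3LYP-D3(BJ)/def2-SVP, 8.1 eV. At the saddle point, partner A has given up 0.29 e of charge at the transition state, and partner B has taken up 0.29 e of charge at the transition state.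

That leaves the energies: where does the step end, and how high is the climb on the way? What follows is free energy (harmonic, 1 atm) at PBE0-D3(BJ)/def2-SVP on geometries from B3LYP-D3(BJ)/def2-SVP in the gas phase, with each barrier counted from the separated molecules, wherever nothing else is named. The step ends with a -55.2 kcal/mol reaction energy at PBE0-D3(BJ)/def2-SVP//B3LYP-D3(BJ)/def2-SVP in the gas phase, in free energy (harmonic, 1 atm), between the separate, relaxed molecules of the two sides. The climb to the saddle point comes out as a barrier of 19.2 kcal/mol at PBE0-D3(BJ)/def2-SVP//B3LYP-D3(BJ)/def2-SVP in the gas phase, in free energy (harmonic, 1 atm), above the separated molecules. The blind forecast of 21.0 kcal/mol for the barrier in free energy (harmonic, 1 atm) above the separated molecules at PBE0-D3(BJ)/def2-SVP//B3LYP-D3(BJ)/def2-SVP in the gas phase came out 1.8 kcal/mol too high, which counts as a hit. For steps of this kind the more reliable ωB97M-V/def2-TZVP puts the barrier about 8 kcal/mol higher than PBE0-D3(BJ)/def2-SVP does. For steps much like this one ωB97M-V/def2-TZVP puts the reaction energy about 7 kcal/mol higher than PBE0-D3(BJ)/def2-SVP does, which would make it about -48 kcal/mol in free energy for this step.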